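What has to be made and what has to be broken in `CC[C:5](=[O:2])/[C:9](C(F)(F)F)=[C:6](/C)[O:3][SiH:7](C)C>>CC/[C:5]([O:2][SiH:7](C)C)=[C:9](\C(F)(F)F)[C:6](C)=[O:3]`?

One bond has to be made, O2-Si7, and one has to be broken, O3-Si7. As drawn, from left to right, this step is a 1,5-shift of a silyl group between the two oxygens of a silyl enol ether of a 1,3-dicarbonyl compound.

Let us read the reactant along its chain of atoms, from one oxygen to the other. O2 is a carbonyl oxygen, joined by a double bond to C5 and bearing no silicon. C5 is a ketone carbon: it carries an ethyl group and a single bond to C9. C9 is the central carbon of the chain. It carries a trifluoromethyl group and stands in a double bond to C6. C6 carries a methyl group and a single bond to O3. O3 is the oxygen of the silyl enol ether, and it is bonded to Si7. Si7 carries one hydrogen and two methyl groups, and these three substituents stay on silicon through the step as drawn.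

The chain O2, C5, C9, C6, O3 therefore has an oxygen at each end, with Si7 on one of them. Along this chain, four drawn bonds change in the same step: C5-C9 rises to a double bond, C6-O3 rises to a double bond, O2-C5 drops to a single bond and C9-C6 drops to a single bond.

What is new in the product, `CC/[C:5]([O:2][SiH:7](C)C)=[C:9](/[C:6](C)=[O:3])C(F)(F)F`, is a silyl enol ether at the other end of the chain: O2 now bears Si7, and C5 now stands in a double bond to C9. C6 is now the ketone carbon, with O3 as its carbonyl oxygen.

On geometries from B3LYP-D3(BJ)/def2-SVP throughout: electronic energies in the gas phase, with barriers from the reactant at its lowest located minimum. This step's barrier is 6.5 kcal/mol at M06-2X/def2-TZVP and 5.3 kcal/mol at ωB97M-V/def2-TZVP: it moves by -1.2 kcal/mol. Its class, 96 steps computed alike, has a median of -1.3 kcal/mol for that change, with eight of ten from -1.8 kcal/mol to -0.6 kcal/mol: this step lies inside that span. What to allow for on a next step of this class computed alike: 0.7 kcal/mol around the barrier at M06-2X/def2-TZVP with the class's median added, as in eight of ten or more of these steps. For this step the sum is 5.2 kcal/mol and the barrier at ωB97M-V/def2-TZVP 5.3 kcal/mol: 0.1 kcal/mol apart, within the allowance; with nothing added the two barriers lie 1.2 kcal/mol apart; this step is itself among the 96 steps counted.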